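The bonds that have to be made and broken are read off the labelled atoms of `[N-:1]=[N+:7]=[O:6].C[C:3](C1CCCC1)=[CH2:9]>>C[C@:3]1(C2CCCC2)[N:1]=[N:7][O:6][CH2:9]1`. The step drawn here, read from left to right, is a 1,3-dipolar cycloaddition of nitrous oxide to an alkene. Nitrous oxide is a chain of three atoms, N1, N7 and O6, drawn with a double bond between each neighbouring pair, a negative formal charge on N1 and a positive formal charge on N7. The alkene has its double bond between C3 and C9. C9 is a methylene end with two hydrogens, and C3 bears a methyl group and a cyclopentyl group. New on the product side are O6-C9, which joins the oxygen end of the chain to the methylene end, and N1-C3, which joins the terminal nitrogen to the substituted alkene carbon. O6-N7 drops to a single bond, and C9-C3 drops to a single bond; no pair of atoms is parted in the drawing. The product is one molecule with a ring of five atoms, running C3, N1, N7, O6, C9 and back to C3, with a double bond between N1 and N7 and no formal charges. C3 now carries four different groups and is drawn with one configuration. The two levels differ in how the energy is computed, not in the structures: the geometries are those of B3LYP-D3(BJ)/def2-SVP; the energies are electronic, in the gas phase; by reaction energy is meant the difference between the separate, relaxed molecules of the two sides. This step's reaction energy is -9.5 kcal/mol at B3LYP-D3(BJ)/def2-SVP and -5.0 kcal/mol at B3LYP-D3(BJ)/def2-TZVP: the reaction energy shifts by +4.5 kcal/mol. Among the 284 steps counted for this class, the median shift is +4.0 kcal/mol, with eight of ten between +3.4 kcal/mol and +4.7 kcal/mol; this step, one of those counted, lies inside that span. With a further step of this class in hand, the estimate of the reaction energy at B3LYP-D3(BJ)/def2-TZVP is the value at B3LYP-D3(BJ)/def2-SVP plus 4.0 kcal/mol, with a margin of 0.7 kcal/mol, as far as that span reaches from the median; the margin tells how well the one level can stand in for the other in this class, not how accurate either is. On this step: -9.5 kcal/mol plus 4.0 kcal/mol gives -5.5 kcal/mol, against -5.0 kcal/mol at B3LYP-D3(BJ)/def2-TZVP; the difference, 0.5 kcal/mol, is inside the margin; if the 4.0 kcal/mol is left out, the gap comes to 4.5 kcal/mol.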